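The forecaster's first thought would be a simple one: which atom travels? I write the step down before I answer. `CC/[C:2]([CH:7]=[O:3])=[C:9](\C)[CH3:5]>>CC/[C:2](=[CH:7]/[OH:3])[C:9](C)=[CH2:5]`

As drawn, from left to right, this step is a [1,5] sigmatropic shift of hydrogen from a methyl group, cis to the carbonyl group, to the oxygen of an enone or enal, giving a dienol.

I read the labels one at a time. H5 sits on the methyl carbon C5. C5 is attached to C9. C9 also carries a second methyl group. C9 is double-bonded to C2. C2 carries the ethyl group and the aldehyde carbon C7. C7 is double-bonded to O3. In the product, the former H5 sits on O3 and C5 is a methylene end.

I commit to the bookkeeping now. H5-C5 breaks. H5-O3 forms. C5-C9 rises to a double bond. C9-C2 drops to a single bond. C2-C7 rises to a double bond. C7-O3 drops to a single bond. That settles what has to change. How hard is it, and what does the saddle point look like?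

Now the forecaster's reasoning, as it ran from the structures alone. The forecaster reasoned that a methyl carbon-hydrogen bond would have to break, and mistook it for a strong, unactivated one, when it is in fact allylic and so activated. It argued that the oxygen of a neutral carbonyl would be a poor base. The forecaster expected the loss of the carbonyl pi bond to leave the product less stable than the reactant. The alkyl groups on the skeleton should give slight help at best. From these points the forecaster guessed a value for the barrier.

Next came the geometry. The forecaster pictured H5 roughly midway between C5 and O3. The forecaster argued that the carbon-hydrogen bond should be the more stretched of the two because the step would be uphill. It guessed a distance for each bond. The forecaster reasoned that the hydrogen would be shared and the pi reorganization partly done. The forecaster concluded that the transition state would be central.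

I turn to the calculation, and energy comes first. Unless the sentence names something else, read every energy as electronic energy at ωB97M-V/def2-TZVP on geometries from B3LYP-D3(BJ)/def2-SVP in the gas phase and every barrier as measured from the minimum at the reactant end of the path.

The calculation finds a barrier that comes to 29.6 kcal/mol above the minimum at the reactant end of the path, in electronic energy at ωB97M-V/def2-TZVP//B3LYP-D3(BJ)/def2-SVP in the gas phase. The blind forecast of 38.0 kcal/mol for the barrier in electronic energy above the minimum at the reactant end of the path at ωB97M-V/def2-TZVP//B3LYP-D3(BJ)/def2-SVP in the gas phase proved 8.4 kcal/mol too high.

I also note a reaction energy of 7.7 kcal/mol between the minima at the two ends of the path, in electronic energy at ωB97M-V/def2-TZVP//B3LYP-D3(BJ)/def2-SVP in the gas phase.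

Now the distances, oxygen side first. The optimised structure has an H5-O3 distance of 1.25 Å at the transition state. The forecast of 1.22 Å for H5-O3 proved 0.03 Å too short, which counts as a hit. I look on to the other end of the path, with an H5-O3 distance of 0.97 Å at the product end of the path.

Then the carbon side. I begin with an H5-C5 distance of 1.10 Å at the reactant end of the path. The saddle point then has an H5-C5 distance of 1.39 Å at the transition state. The forecast of 1.38 Å for H5-C5 proved 0.01 Å too short, which counts as a hit.

One question remains, the look of the saddle point. By bond order is meant the Wiberg bond order in the IAO basis, by charge the IAO charge, at B3LYP-D3(BJ)/def2-SVP.

I take the two bonds to the travelling hydrogen: the saddle point has a bond order of 0.42 for H5-O3 at the transition state and a bond order of 0.44 for H5-C5. Along the heavy atoms I read a bond order of 1.37 for C5-C9 and a bond order of 1.39 for C2-C7. Then come a bond order of 1.33 for C9-C2 and a bond order of 1.43 for C7-O3.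

Charges next, each from the start of the path. H5 has a charge of 0.16 e on H5 at the reactant end of the path, and then a charge of 0.26 e on H5 at the transition state. C5 has a charge of -0.39 e on C5 at the reactant end of the path, and then a charge of -0.46 e on C5 at the transition state.

I measure the progress bond by bond. H5-O3 has covered 51% of the way to its product bond order. H5-C5 has covered 55% of the way to its product bond order. On average the two forming and breaking bonds stand at 53% of their change in bond order. H5-C5 and H5-O3 are about equally far along at the transition state, with a synchronicity of 0.96 at the transition state. The path runs in one stage. The blind forecast that the transition state would be central holds: the saddle point is central.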